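Reading this as someone who makes molecules, I start with what sits where. One partner is chloroketene, `O=[C:3]=[CH:5]Cl`. C3 is the central carbon, double-bonded to its own oxygen on one side and to C5 on the other, and it carries no hydrogen. C5 carries one chlorine and one hydrogen, so the chlorine stands one atom away from C3. The other partner is pivalaldehyde, `CC(C)(C)[CH:2]=[O:6]`. C2 is the carbonyl carbon, double-bonded to O6, and it carries one hydrogen and a tert-butyl group, which puts a carbon with three methyl groups directly on C2.

The product as drawn is `CC(C)(C)[C@@H:2]1[C@H:5](Cl)[C:3](=O)[O:6]1`. Walk round its ring: C2 to C5, C5 to C3, C3 to O6, and O6 back to C2. That is a four-membered ring of three carbons and one oxygen, a beta-lactone. C3 keeps its own oxygen as the lactone carbonyl, C5 keeps its chlorine and hydrogen, and C2 keeps its hydrogen and tert-butyl group. Every atom of both partners ends up in the product, and no hydrogen moves.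

Which connections are new? C5-C2 forms, joining the chlorine-bearing carbon to the aldehyde carbon. C3-O6 forms, joining the central ketene carbon to the aldehyde oxygen. Two bonds form and none breaks outright: C5-C3 drops to a single bond, and C2-O6 drops to a single bond. O6 starts with one neighbour, C2, and ends with two, C2 and C3. C3 starts with two double bonds and ends with one double bond to its own oxygen and two single bonds. Both C2 and C5 now carry four different groups, so the drawn product has two stereocentres, and the structure fixes the configuration at each.

No structure was relaxed in a solvent: each number there rests on single points at the gas-phase geometries and is set against the gas phase; energies are electronic, at B3LYP-D3(BJ)/def2-SVP, the barrier counted from the complex of the two partners; 0.5 kcal/mol or less counts as about the same. The calculation finds a barrier of 20.3 kcal/mol in the gas phase. With the conductor-like model, acetonitrile lowers the barrier by 0.8 kcal/mol; toluene lowers it by 0.4 kcal/mol: the second counts as about the same as in the gas phase. With SMD, acetonitrile lowers the barrier by 1.8 kcal/mol; toluene lowers it by 1.0 kcal/mol. For acetonitrile SMD leaves the barrier 1.0 kcal/mol below the conductor-like model's, the larger of the two gaps between the models. By charge is meant the IAO charge. The labelled atoms are C2 and O6 of the aldehyde carbonyl and C3 and C5 of the ketene unit as drawn: C5-C2 and C3-O6 form, while C5-C3 and C2-O6 each drop to a single bond. At the transition state the labelled atoms bear about as much charge, signs aside, as at the reactant end of the path. In every 100 steps computed alike whose labelled atoms bear about as much charge, signs aside, at the transition state, acetonitrile in the conductor-like model lowers the barrier in 51, raises it in 16 and leaves it about the same in 33: this step belongs to the 51 with the lower barrier; in SMD acetonitrile lowers this step's barrier.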